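Look at the board: `C[C:11](=O)[O:1][CH:6](C)[NH2:7]>>C[CH:6]=[O:1].C[C:11](=O)[NH2:7]` is the first reaction, and `[H]/N=C1/C[NH:9][C:8](=O)[N:10]=[C:4]1C>>[H]/N=C1/C[NH:9][C:4]1(C)[N:10]=[C:8]=O` is the second. They share no molecule, and you will walk each of them from the drawing to its barrier.

Start with the first reaction. What goes in? One molecule, `C[C:11](=O)[O:1][CH:6](C)[NH2:7]`. It is an ester of acetic acid. The acyl carbon C11 carries a methyl group, a carbonyl oxygen and the ester oxygen O1. O1 leads on to C6, and C6 holds a methyl group, one hydrogen and the amino nitrogen N7. You see that C6 is bonded to an oxygen and to a nitrogen, each by a single bond.

Which bonds change? Follow the nitrogen. C11-N7 forms, which puts the amino group on the acyl carbon. C6-N7 breaks, and C11-O1 breaks too. C6-O1 rises to a double bond. Name the atoms involved: C11, O1, C6 and N7. At the transition state the reacting atoms form a ring of four atoms. What is there at the end? Two molecules. One is acetaldehyde, `C[CH:6]=[O:1]`, whose carbonyl group is made of C6 and O1. The other is acetamide, `C[C:11](=O)[NH2:7]`, whose amide nitrogen is N7. N7 keeps both of its hydrogens throughout, and the carbonyl oxygen on C11 is untouched. How high is the barrier? Two conventions come ahead of the numbers.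

All barriers here stand at ωB97M-V/def2-TZVP on geometries from B3LYP-D3(BJ)/def2-SVP in the gas phase; each barrier is counted from the minimum at the reactant end of the path. The frequencies at B3LYP-D3(BJ)/def2-SVP give the zero-point and thermal terms; the temperature is 298.15 K. From electronic energy to free energy, the first reaction's barrier in kcal/mol reads 48.9, 47.3 (zero-point energy added), 46.9 (enthalpy), 48.1 (free energy, harmonic, 1 atm), 48.0 (free energy, low modes after Grimme, 1 M).

Now the second reaction. What goes in? Again one molecule, `[H]/N=C1/C[NH:9][C:8](=O)[N:10]=[C:4]1C`. It is a six-membered ring. Go round it with me. The carbonyl carbon C8 is bonded to two nitrogens: N9, which bears a hydrogen, and N10. N10 is doubly bonded to C4, which carries a methyl group. C4 is joined to a carbon that bears an exocyclic imine group. Then comes a methylene group, and the methylene group is bonded to N9.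

Which bonds change? N9-C4 forms across the ring. N9-C8 breaks. C4-N10 drops to a single bond, and C8-N10 rises to a double bond. Here too the reacting atoms, N9, C8, N10 and C4, form a ring of four atoms at the transition state. What is there at the end? One molecule, `[H]/N=C1/C[NH:9][C:4]1(C)[N:10]=[C:8]=O`. The six-membered ring has gone, and a four-membered ring stands in its place. C4 is now a saturated carbon bearing its methyl group, N9 and N10. C8 is outside the ring, and with N10 and its oxygen it makes up an isocyanate group attached to C4. The imine group and the hydrogen on N9 are unchanged. How high is this barrier?

For the second reaction, in kcal/mol: 53.6 in electronic energy, 51.6 with zero-point energy, 51.4 as an enthalpy, 52.3 as a free energy (harmonic, 1 atm), 52.0 as a free energy (low modes after Grimme, 1 M).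

Now set the two side by side. The first reaction's one reactant molecule ends as two molecules, the second reaction's stays one; in neither is a hydrogen among the atoms whose bonds form or break. What else can you read off the drawings? In both, a nitrogen lets go of one carbon and takes hold of another, and in both a carbonyl carbon is one of those two carbons. In the first reaction N7 arrives at the carbonyl carbon C11. In the second reaction N9 departs from the carbonyl carbon C8. The first reaction starts from an open chain with an ester group and an amino group; the second starts from a ring that holds a carbonyl group and two carbon-nitrogen double bonds. The first reaction ends with a new carbonyl group, the second with an isocyanate group. An oxygen is among the four reacting atoms of the first reaction; the four of the second are carbons and nitrogens. You see that the two differ in many things.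

What does zero-point energy do to each barrier? Adding zero-point energy moves the first reaction's barrier by -1.6 kcal/mol and the second's by -2.0 kcal/mol: about the same step in both. Which step between the kinds of energy is the largest? The largest single step in size is the same in both reactions, zero-point energy: -1.6 kcal/mol in the first, -2.0 kcal/mol in the second. How do these zero-point steps stand among other computed reactions of each sort? The first reaction's zero-point step, -1.6 kcal/mol, lies above the last tenth of the 1,593 computed reactions in which one molecule ends as more: median -4.2 kcal/mol, first and last tenth -6.1 kcal/mol and -2.3 kcal/mol. The second reaction's zero-point step, -2.0 kcal/mol, lies between the first and the last tenth of the 5,426 computed reactions in which one molecule stays one: median -2.2 kcal/mol, first and last tenth -3.9 kcal/mol and -0.9 kcal/mol. What does the change of standard state do? Moving the standard state from 1 atm to 1 M leaves both free-energy barriers as they are: in each reaction one species goes in and one saddle point comes out. And the gap between the two barriers? In the calculation, the first reaction's barrier less the second's is -4.7 kcal/mol in electronic energy and -4.0 kcal/mol in free energy (low modes after Grimme, 1 M): the gap moves by less than 1.0 kcal/mol. One question is left: how do other pairs of this kind behave? This pair's two zero-point steps are about the same; in 66 of 100 pairs of this kind the zero-point step is the lower for the reaction whose molecule ends as more.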